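`C/[N:5]=[C:1](\C1CC1)[CH-:8][N+:3]#[C:7]c1cc(F)cc(F)c1`

Which bonds have to be made and broken, C7-N5 among them, on the way across `C/[N:5]=[C:1](\C1CC1)[CH-:8][N+:3]#[C:7]c1cc(F)cc(F)c1>>C[n:5]1[c:1](C2CC2)[cH:8][n:3][c:7]1-c1cc(F)cc(F)c1`?

As drawn, from left to right, this step is a ring closure of a C-imidoyl nitrile ylide to an imidazole.

Let us take the bonds in turn, beginning with the one that is new. C7-N5 has to be made, and that is the one bond to make; nothing has to be broken outright. The other changes are changes of drawn order along the chain that carries these two atoms at its ends.

Read that chain in the reactant from one end. N5 bears a methyl group and is joined by a double bond to C1. C1 bears a cyclopropyl group and a single bond to C8. C8 bears one hydrogen and the formal negative charge. From C8 the chain runs to N3, which holds the formal positive charge and is joined by a triple bond to C7. C7 bears a phenyl ring with two fluorine atoms, each meta to C7.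

The product, `C[n:5]1[c:1](C2CC2)[cH:8][n:3][c:7]1-c1cc(F)cc(F)c1`, is a neutral five-membered imidazole ring, closed by the new C7-N5 bond. In a Kekulé drawing of that ring, C1-N5 drops to a single bond, C8-C1 rises to a double bond, and C7-N3 is a double bond in place of the triple bond. N5 now has three bonds to carbon, and C7 stands between the two ring nitrogens.

In the steps of this class one molecule passes through the saddle point; either barrier is a height above the reactant at its lowest located minimum; energies, harmonic frequencies and geometries are from B3LYP-D3(BJ)/def2-SVP, the gas ideal, 1 atm, 298.15 K.

A free energy of activation holds more than the electronic barrier: the changes in zero-point energy and thermal enthalpy, and the entropy change times minus the temperature.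

This step's barrier goes from 1.6 kcal/mol in electronic energy to 0.5 kcal/mol in free energy: by -1.1 kcal/mol.

The entropy term alone comes to -0.3 kcal/mol: a single molecule keeps its translation and nearly all its rotation on the way to the saddle point.

77 steps counted for the class: a median correction of +0.6 kcal/mol, four in five between +0.1 kcal/mol and +1.2 kcal/mol; this step's correction lies under that range.

Expect a further step's barrier in free energy to be its electronic barrier plus 0.6 kcal/mol, with a margin of 0.6 kcal/mol, as in at least four of five counted steps of the class.

For this step the sum is 2.2 kcal/mol, the computed barrier 0.5 kcal/mol: a gap of 1.7 kcal/mol, outside the margin.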